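Note to self, one odd step: `O=[CH:9][CH:6]=[CH2:4].N[CH:1]=[O:8]>>N[CH:1]1[O:8][CH:6]1[CH2:4][CH:9]=O`. The forecaster thought at once that this would be no simple cycloaddition. Partner A is `[CH2:4]=[CH:6][CH:9]=O`, which bears C4, C6 and C9, and partner B is `N[CH:1]=[O:8]`, which bears C1 and O8. Reading the drawing by atoms: C9-C6 breaks, and C9-C4, C1-C6 and O8-C6 form. C6-C4 drops to a single bond, and C1-O8 drops to a single bond. That makes three bonds formed and one broken. The aldehyde carbon C9 ends up on the methylene end C4. The product carries a three-membered ring holding one oxygen, with the amino group on a ring carbon.

The forecaster reasoned that partner B would add both its carbon and its oxygen to the single carbon C6. It reasoned that the formyl group would have to migrate in the same motion to keep C6 from becoming hypervalent. The forecaster judged that a step demanding so much reorganisation at once should be costly. It argued that closing a three-membered ring bearing an amino group would add to the bill, and that the loss of conjugation in partner A would too. The forecaster thought the amino group on C1 and the aldehyde at C9 would help only in a small way. The forecaster inferred a figure for the barrier from that balance. The forecaster pictured the transition state as a bridged formyl group over the C6-C4 edge. It expected the old bond to be stretched and the new one to be still long. The forecaster expected C9-C6 to be somewhat shorter than C9-C4 since the attack at C6 would drive the migration. The forecaster guessed a length for each of these two bonds. The forecaster concluded that the transition state should be central since the ring would be part formed while the migration would be partway.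

Now the calculation. The optimised structure is a saddle point with a single imaginary frequency of 705i cm-1. At C4 the saddle point has a C9-C4 distance of 1.76 Å at the transition state. The forecast of 2.10 Å for C9-C4 came out 0.34 Å too long. The path ends on this bond with a C9-C4 distance of 1.51 Å at the product end of the path. Back at the old bond, the path opens with a C9-C6 distance of 1.47 Å at the reactant end of the path. At the saddle point this bond stands at a C9-C6 distance of 1.65 Å at the transition state. The forecast of 1.90 Å for C9-C6 came out 0.25 Å too long. Then the two bonds from partner B to C6. Here the saddle point has a C1-C6 distance of 1.75 Å and an O8-C6 distance of 2.07 Å. Both settle at the other end of the path, with a C1-C6 distance of 1.48 Å at the product end of the path and an O8-C6 distance of 1.44 Å.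

How far along is each bond, then? By bond order is meant the Wiberg bond order in the IAO basis, by charge the IAO charge, at B3LYP-D3(BJ)/def2-SVP. For the two new carbon-carbon bonds, the bond order of C9-C4 at the transition state, 0.55, and that of C1-C6, 0.57, are about the same. On the oxygen side, the bond order of O8-C6 at the transition state, 0.22, is smaller than that of C1-C6, 0.57. The bond that C9 gives up stands at a C9-C6 bond order of 0.65 at the transition state. The two reacting bonds drawn double in the reactants carry a C6-C4 bond order of 1.25 and a C1-O8 bond order of 1.28. In terms of progress, C9-C4 has made 53% of its change in bond order, and C1-C6 has made 60% of its change in bond order. O8-C6 has made 22% of its change in bond order, and C9-C6 has made 40% of its change in bond order. The four forming and breaking bonds have made 44% of their change in bond order on average. The blind forecast that the transition state would be central holds: the transition state is central. Along the path the bonds change in one stage. Along the path O8-C6 lags behind C9-C4, and along the path O8-C6 lags behind C1-C6.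

Next, the orbitals and the flow of charge between the partners. The gap from the HOMO of partner B to the LUMO of partner A at B3LYP-D3(BJ)/def2-SVP, 5.1 eV, is smaller than the gap from the HOMO of partner A to the LUMO of partner B at B3LYP-D3(BJ)/def2-SVP, 7.9 eV. Across the pair, partner A has given up 0.09 e of charge at the transition state, and partner B has taken up 0.09 e of charge at the transition state.

Now the cost. Unless something else is named, an energy here is an electronic energy at ωB97M-V/def2-TZVP on geometries from B3LYP-D3(BJ)/def2-SVP in the gas phase, and a barrier is counted from the complex of the two partners. For the step as drawn, the calculation has a reaction energy in electronic energy between the minima at the two ends of the path at ωB97M-V/def2-TZVP//B3LYP-D3(BJ)/def2-SVP in the gas phase that comes to 21.2 kcal/mol. On the price of reshaping the two molecules, the electronic distortion energy of partner B at B3LYP-D3(BJ)/def2-SVP in the gas phase, 14.1 kcal/mol, is smaller than that of partner A, 71.6 kcal/mol. What the partners get back from each other is an electronic interaction energy of -6.4 kcal/mol between the two distorted partners at the transition state at B3LYP-D3(BJ)/def2-SVP in the gas phase. The 71.6 kcal/mol of electronic energy to distort partner A, the 14.1 kcal/mol of electronic energy to distort partner B and the electronic interaction energy of -6.4 kcal/mol between them add up to the barrier of 79.3 kcal/mol in electronic energy above the separated molecules at B3LYP-D3(BJ)/def2-SVP in the gas phase. The barrier itself comes out as a 92.8 kcal/mol barrier in electronic energy above the complex of the two partners at ωB97M-V/def2-TZVP//B3LYP-D3(BJ)/def2-SVP in the gas phase. The blind forecast of 72.0 kcal/mol for the barrier in electronic energy above the complex of the two partners at ωB97M-V/def2-TZVP//B3LYP-D3(BJ)/def2-SVP in the gas phase came out 20.8 kcal/mol too low.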